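The case is drawn as `Cc1nc(C)c(COc2nsc([S@:6]([CH2:8][CH:5]=[CH2:4])=[O:3])c2C#N)nc1C>>c1(nc(c(COc2c(c(sn2)[S:6][O:3][CH2:4][CH:5]=[CH2:8])C#N)nc1C)C)C`. In the reactant, the sulfur S6 carries three groups: the oxygen O3, the methylene carbon C8 of an allyl group, and a carbon of a five-membered ring that holds a ring sulfur and a ring nitrogen. The ring carbon next to this one bears a cyano group. The other neighbour of the cyano-bearing carbon carries an ether oxygen, and a methylene group links that oxygen to a pyrazine ring with three methyl groups. Within the allyl group, C8 is joined to C5, and C5 is doubly bonded to the terminal carbon C4.

Comparing the two drawings, one bond forms, C4-O3, and one breaks, C8-S6. C5-C8 rises to a double bond, C4-C5 becomes single, and S6-O3 drops to a single bond. In the product, S6 keeps its ring carbon and holds O3, and O3 carries the allyl group through C4. This is a [2,3]-sigmatropic shift of an allyl sulfoxide.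

What separates C4 from O3 at the transition state, and what separates C8 from S6? The computed saddle point shows C4-O3 of length 2.01 Å and C8-S6 at 2.39 Å in the transition structure. Set beside these stand a C8-S6 distance of 1.84 Å at the path's start and a C4-O3 distance of 1.46 Å at the path's product end.

How do the bonds of the reacting atoms compare at the saddle point? Here, the bond orders are Wiberg's, computed with GFN2-xTB. The forming and the breaking bond carry a bond order of 0.33 for C4-O3 in the transition state and a bond order of 0.36 for C8-S6. Within the allyl unit, the computed structure has a bond order of 1.49 for C5-C8 and a bond order of 1.45 for C4-C5. The sulfur-oxygen link carries a bond order of 1.61 for S6-O3.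

How large is the barrier, and where does the step end? The origin of energies and structures is OrbMol v2, which is a neural network potential. For the energies, counting starts at the reactant-side minimum, with gas-phase electronic energy, unless noted. This step carries a barrier of 22.2 kcal/mol. For its balance, the calculation finds a -2.1 kcal/mol reaction energy, between the minima at either end. One starting conformer underlies the barrier. The potential was trained to match ωB97M-V with def2-TZVPD. One shift fitted to DFT on similar steps lowered the energy of the saddle point by three tenths of a kcal/mol. The sign of the gas-phase reaction energy is no guide to solution, where an allylic sulfoxide is as a rule favoured over its sulfenate, though less so with an electron-poor ring on sulfur.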